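`FC(F)(F)c1cccc([N:9]=[N+:8]=[N-:3])c1.C[C:5]#[C:7]Br>>C[c:5]1[n:9](-c2cccc(C(F)(F)F)c2)[n:8][n:3][c:7]1Br`

`CC(C)(C)[N:9]=[N+:8]=[N-:3].C[C:5]#[C:7]Br>>CC(C)(C)[n:9]1[n:8][n:3][c:7](Br)[c:5]1C`

Taken from left to right as drawn, the one reaction is a 1,3-dipolar cycloaddition of an azide to an alkyne and so is the other.

One group is all that separates the two drawings: on N9 the 3-(trifluoromethyl)phenyl member has a benzene ring bearing a trifluoromethyl group, and the tert-butyl member has a tert-butyl group. On the left-hand side of each reaction stand two molecules: the azide, with its chain N9, N8, N3, and the alkyne, whose C5 carries a methyl group and whose C7 carries bromine. On the right-hand side stands one molecule, a triazole, with a ring of five atoms: N9, N8, N3, C7 and C5. The right-hand side has two bonds that the left-hand side lacks, N9-C5 and N3-C7. No bond is gone: every pair of atoms joined on the left is still joined on the right. C5-C7 is drawn as a triple bond on the left and as a ring bond on the right. N8-N3 belongs to the open azide chain on the left and to the ring on the right. The changed group stands directly on N9 on both sides, an atom that takes a new bond. On the left, N9 is the substituted end of the azide chain. On the right, N9 is a ring atom between N8 and C5, so the changed group is next to the methyl group on C5. In the 3-(trifluoromethyl)phenyl member, the trifluoromethyl group itself lies further off, at the meta position of the benzene ring. In the tert-butyl member, a single carbon joins three methyl groups to N9.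

Both reaction energies are defined alike: the difference between the separate, relaxed molecules of the two sides, with the left-hand side subtracted; lower means further towards the negative; at 1.0 kcal/mol or less apart, two reaction energies are too close to call; only the kind of energy changes; level and medium stay B3LYP-D3(BJ)/def2-SVP and the gas phase; neither kind of energy has structures of its own: structures and harmonic frequencies are those of B3LYP-D3(BJ)/def2-SVP; each free energy is that of ideal gases at 1 atm and 298.15 K; both reactions join two molecules into one; the entropy lost with the free motion of two molecules enters only the free energy, with a plus sign.

In electronic energy the reaction energy of the 3-(trifluoromethyl)phenyl member is -72.2 kcal/mol and that of the tert-butyl member -73.6 kcal/mol; the two differ by 1.4 kcal/mol, with the tert-butyl member the lower.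

The 3-(trifluoromethyl)phenyl member's reaction energy in free energy amounts to -54.6 kcal/mol, the tert-butyl member's to -55.8 kcal/mol: the tert-butyl member is lower in reaction energy by 1.2 kcal/mol.

The tert-butyl member's reaction energy less the 3-(trifluoromethyl)phenyl member's equals the energy of an exchange on paper, in which the tert-butyl member's reaction runs forwards and the 3-(trifluoromethyl)phenyl member's backwards.

On going from electronic energy to free energy the reaction energy of the 3-(trifluoromethyl)phenyl member shifts by +17.6 kcal/mol, the one of the tert-butyl member by +17.8 kcal/mol; the difference was -1.4 kcal/mol and becomes -1.2 kcal/mol: a change of 0.2 kcal/mol.

From 327 reactions of this class 420 pairs were formed and counted: a pair's difference changes by a median of 0.4 kcal/mol, against 18.2 kcal/mol for a reaction energy alone, both as sizes; in eight pairs out of ten the change is 0.8 kcal/mol or less; for the 264 pairs that can be ranked in electronic energy, the ranking in free energy is the same in 225, reversed in none and too close to call in 39; this pair is part of that count.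

If a further pair from the class is to be judged, the difference in electronic energy serves as the estimate in free energy, to within 0.8 kcal/mol eight times out of ten; of the 264 ranked pairs the ranking survives in 225; one reaction energy alone shifts by 18.2 kcal/mol in the median, at least double the 0.4 kcal/mol of a difference; the counts compare one setting with the other and give no verdict on the harmonic treatment.

In this pair the difference changes by 0.2 kcal/mol, within the rule's 0.8 kcal/mol; the tert-butyl member stays the lower member, in electronic energy and in free energy.

How often such an estimate holds was counted on some computed cases of the class; for further cases it may hold less often.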